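`CO[C:2](C)=[C:5]=O.COC(=O)OC[CH:6]=[O:1]>>COC(=O)OC[C@@H:6]1[C@@:2](C)(OC)[C:5](=O)[O:1]1`

`CO[C:2](C)=[C:5]=O.FC(F)C[CH:6]=[O:1]>>CO[C@@:2]1(C)[C:5](=O)[O:1][C@@H:6]1CC(F)F`

The two reactions drawn here belong to one class: read from left to right, each is a [2+2] cycloaddition of a ketene with a carbonyl compound to a beta-lactone.

The single change between the two structures lies in the aldehyde: the methoxycarbonyloxy member carries a methoxycarbonyloxy group where the difluoromethyl member carries a difluoromethyl group. In each aldehyde that group stands on a methylene carbon, and this methylene is bonded to the carbonyl carbon C6. The changed group thus sits further off from the reacting atoms, with the methylene between it and C6. The other partner is the same molecule in both members: a ketene in which C2 bears a methyl group and a methoxy group and is doubly bonded to C5, and C5 carries a doubly bonded oxygen. In the aldehyde, C6 is doubly bonded to O1 and also bears one hydrogen. In both members two bonds form, C2-C6 and C5-O1. C2-C5 drops to a single bond, and C6-O1 drops to a single bond. Each product is a beta-lactone whose ring consists of three carbons and one oxygen. In that ring, C5 is the carbonyl carbon, C2 keeps its methyl and methoxy groups, and C6 keeps its hydrogen and its side chain.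

No lower barrier is named where the two lie within 1.0 kcal/mol; all barriers here are electronic energies from one level, B3LYP-D3(BJ)/def2-SVP; either member's barrier starts from the separated molecules; the energies in both media rest on the geometries optimised in the gas phase.

In the gas phase the calculation gives 9.3 kcal/mol for the methoxycarbonyloxy member and 9.2 kcal/mol for the difluoromethyl member; at 0.1 kcal/mol apart the two are too close to call.

In a conductor-like polarizable continuum model of acetonitrile, the methoxycarbonyloxy member has a barrier of 12.4 kcal/mol and the difluoromethyl member one of 10.8 kcal/mol; the difluoromethyl member's is the lower by 1.6 kcal/mol.

From the gas phase to the conductor-like model of acetonitrile the methoxycarbonyloxy member's barrier moves by +3.1 kcal/mol and the difluoromethyl member's by +1.6 kcal/mol; taken as the difluoromethyl member's barrier less the methoxycarbonyloxy member's, the gap is -0.1 kcal/mol in the gas phase and -1.6 kcal/mol in the conductor-like model of acetonitrile, a move of 1.5 kcal/mol.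

Among 455 counted pairs that 355 reactions of the class form, a barrier's move has a median size of 0.9 kcal/mol, a gap's move one of 0.7 kcal/mol, and eight of ten gaps move by no more than 1.5 kcal/mol; where the gap is called in the gas phase, in 332 pairs, the order holds in the conductor-like model of acetonitrile in 306, turns in 5 and is too close to call in 21; the count holds this pair too.

Where a further pair of the class comes in, carry the gap over from the gas phase to the conductor-like model of acetonitrile unchanged and allow 1.5 kcal/mol, which covers eight cases of ten; a barrier by itself moves by 0.9 kcal/mol in the median, more than a gap (0.7 kcal/mol) but less than twice as far; these numbers leave aside how near the continuum model comes to the truth.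

The gap of this pair moves by 1.5 kcal/mol, which lies within the 1.5 kcal/mol of eight in ten; the order of the two is too close to call in the gas phase and called in the conductor-like model of acetonitrile, with the difluoromethyl member the lower.

How often such an estimate holds was counted on some computed cases of the class; for further cases it may hold less often.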